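I start with what is drawn in `[N-:3]=[N+:1]=[CH:9][C:4](=O)[CH2:6]C(F)(F)F`. C9 carries one hydrogen and the diazo unit, N1 bonded to C9 and N3 at the end. C4 is the carbonyl carbon next to C9. C6 is a methylene carbon on C4, and it bears the trifluoromethyl group. Now the bonds. C9-N1 breaks. C6-C4 breaks. C6-C9 forms. C4-C9 rises to a double bond. So two bonds break, one forms, and C6 moves from C4 to C9. What leaves is `N#N`, and what stays is the ketene `O=C=CCC(F)(F)F`.

How high should this be? The forecaster reasoned that losing nitrogen would cost energy. It thought the delocalisation of the diazo unit into the carbonyl group would be sacrificed on the way up. The forecaster argued that the migration of C6 should pay this back. It expected the trifluoroethyl group to migrate reluctantly because the trifluoromethyl group would make the bond from C4 to C6 a poor donor. The forecaster expected a downhill reaction because a very stable nitrogen triple bond would form. It expected the lost conjugation and the electron-poor substituent to temper that gain.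

Now I need a convention. Barriers are counted from the reactant at its lowest located minimum; unless something else is named they are given in electronic energy, in the gas phase, at ωB97M-V/def2-TZVP//B3LYP-D3(BJ)/def2-SVP. The saddle point sits at a barrier of 36.8 kcal/mol in electronic energy above the reactant at its lowest located minimum at ωB97M-V/def2-TZVP//B3LYP-D3(BJ)/def2-SVP in the gas phase. On that climb, the blind forecast of 32.0 kcal/mol for the barrier in electronic energy above the reactant at its lowest located minimum at ωB97M-V/def2-TZVP//B3LYP-D3(BJ)/def2-SVP in the gas phase lies 4.8 kcal/mol under the calculated value. The separate products come out with a -35.2 kcal/mol reaction energy in electronic energy between the separate, relaxed molecules of the two sides at ωB97M-V/def2-TZVP//B3LYP-D3(BJ)/def2-SVP in the gas phase. The blind forecast of -18.0 kcal/mol for the reaction energy in electronic energy between the separate, relaxed molecules of the two sides at ωB97M-V/def2-TZVP//B3LYP-D3(BJ)/def2-SVP in the gas phase lies 17.2 kcal/mol over the calculated value.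

I stay with this saddle point and change the kind of energy. With zero-point energy in, I have a barrier of 32.8 kcal/mol in electronic energy with zero-point energy above the reactant at its lowest located minimum at ωB97M-V/def2-TZVP//B3LYP-D3(BJ)/def2-SVP in the gas phase. Enthalpy is next, with a barrier of 33.6 kcal/mol in enthalpy above the reactant at its lowest located minimum at ωB97M-V/def2-TZVP//B3LYP-D3(BJ)/def2-SVP in the gas phase. The free energy of activation is the free energy of the saddle point minus that of the reactant. The harmonic treatment gives a barrier of 31.3 kcal/mol in free energy (harmonic, 1 atm) above the reactant at its lowest located minimum at ωB97M-V/def2-TZVP//B3LYP-D3(BJ)/def2-SVP in the gas phase. Grimme's treatment of the low modes brings a barrier of 31.8 kcal/mol in free energy (low modes after Grimme, 1 atm) above the reactant at its lowest located minimum at ωB97M-V/def2-TZVP//B3LYP-D3(BJ)/def2-SVP in the gas phase. I switch the standard state and read a barrier of 31.8 kcal/mol in free energy (low modes after Grimme, 1 M) above the reactant at its lowest located minimum at ωB97M-V/def2-TZVP//B3LYP-D3(BJ)/def2-SVP in the gas phase. The harmonic treatment in that state stands at a barrier of 31.3 kcal/mol in free energy (harmonic, 1 M) above the reactant at its lowest located minimum at ωB97M-V/def2-TZVP//B3LYP-D3(BJ)/def2-SVP in the gas phase.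

Next I vary the method. Keeping the structures of the saddle point and of the minima on both sides as B3LYP-D3(BJ)/def2-SVP gave them, the barrier in electronic energy above the reactant at its lowest located minimum in the gas phase is 47.7 kcal/mol at B3LYP-D3(BJ)/def2-SVP, 44.3 kcal/mol at B3LYP/6-31G(d), 41.6 kcal/mol at B3LYP-D3(BJ)/def2-TZVP, 40.8 kcal/mol at M06-2X/def2-TZVP and 36.8 kcal/mol at ωB97M-V/def2-TZVP. I take the changes one at a time. To begin, in electronic energy in the gas phase, the change from B3LYP-D3(BJ)/def2-SVP to B3LYP/6-31G(d)//B3LYP-D3(BJ)/def2-SVP lowers the barrier, counted from the reactant at its lowest located minimum, by 3.4 kcal/mol. Next, in electronic energy in the gas phase, the change from B3LYP-D3(BJ)/def2-SVP to B3LYP-D3(BJ)/def2-TZVP//B3LYP-D3(BJ)/def2-SVP lowers the barrier, counted from the reactant at its lowest located minimum, by 6.1 kcal/mol. Then in electronic energy in the gas phase, the change from B3LYP-D3(BJ)/def2-SVP to M06-2X/def2-TZVP//B3LYP-D3(BJ)/def2-SVP lowers the barrier, counted from the reactant at its lowest located minimum, by 6.8 kcal/mol.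

The medium is the last thing I vary. Going from the gas phase to a conductor-like polarizable continuum model of acetonitrile at B3LYP-D3(BJ)/def2-SVP, in electronic energy, lowers the barrier, counted from the reactant at its lowest located minimum, by 2.1 kcal/mol. Next, going from the gas phase to the SMD (solvation model based on density) continuum model of acetonitrile at B3LYP-D3(BJ)/def2-SVP, in electronic energy, lowers the barrier, counted from the reactant at its lowest located minimum, by 1.6 kcal/mol. I turn to the other solvent, where going from the gas phase to a conductor-like polarizable continuum model of toluene at B3LYP-D3(BJ)/def2-SVP, in electronic energy, lowers the barrier, counted from the reactant at its lowest located minimum, by 1.1 kcal/mol. To finish, going from the gas phase to the SMD (solvation model based on density) continuum model of toluene at B3LYP-D3(BJ)/def2-SVP, in electronic energy, moves the barrier, counted from the reactant at its lowest located minimum, by 0.1 kcal/mol, which counts as about the same.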